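`CC(=O)O[C+]([CH:5]=[CH2:4])[CH:1]=[CH2:7]>>CC(=O)OC1=[CH:1][CH2:7][CH2:4][CH+:5]1`

`CC(C)(C)[C+]([CH:5]=[CH2:4])[CH:1]=[CH2:7]>>CC(C)(C)C1=[CH:1][CH2:7][CH2:4][CH+:5]1`

Read from left to right, both reactions drawn here are of one class: each is a 4 pi electrocyclic ring closure of a pentadienyl cation.

The reacting frame is the same in the acetoxy member and the tert-butyl member: an unlabelled carbon with a formal positive charge carries two vinyl arms, one running from C5 to the methylene carbon C4, the other from C1 to the methylene carbon C7. In both reactions the new bond C4-C7 forms, and no bond breaks. C4-C5 drops to a single bond, and C1-C7 drops to a single bond. The one group that is changed stands on the unlabelled carbon: an acetoxy group, joined through its ester oxygen, in the acetoxy member, and a tert-butyl group, joined through its quaternary carbon, in the tert-butyl member. That carbon is bonded to C1 and C5 and lies two bonds from C4 and from C7. Each product is a five-membered carbon ring. In it, the carbon bearing the group is double-bonded to C1, and the formal positive charge stands on C5.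

Two barriers that lie 1.0 kcal/mol or less apart count as too close to call; the energies at both levels rest on the geometries optimised at B3LYP-D3(BJ)/def2-SVP; a barrier means, for both members, the height above the reactant at its lowest located minimum; the numbers compared are electronic energies in the gas phase.

The barriers at B3LYP/def2-SVP are 15.0 kcal/mol for the acetoxy member and 8.0 kcal/mol for the tert-butyl member: the two lie 7.0 kcal/mol apart, and the tert-butyl member has the lower barrier.

At B3LYP-D3(BJ)/def2-SVP the calculation gives 14.0 kcal/mol for the acetoxy member and 7.8 kcal/mol for the tert-butyl member, a gap of 6.2 kcal/mol with the tert-butyl member as the lower.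

From B3LYP/def2-SVP to B3LYP-D3(BJ)/def2-SVP the acetoxy member's barrier moves by -1.0 kcal/mol and the tert-butyl member's by -0.2 kcal/mol; the gap between the two, counted as the tert-butyl member's barrier less the acetoxy member's, changes from -7.0 kcal/mol to -6.2 kcal/mol, by 0.8 kcal/mol.

With 44 pairs of 31 reactions of this class counted, a gap moves by 0.3 kcal/mol in the median where a barrier moves by 0.2 kcal/mol (sizes alone), and by 0.7 kcal/mol or less in eight pairs of ten; 40 of the pairs have a gap that is called at B3LYP/def2-SVP: at B3LYP-D3(BJ)/def2-SVP the order is kept in 39 of these, turned round in none and too close to call in 1; this pair is one of those counted.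

With a further pair of the class in view, the estimate of the gap at B3LYP-D3(BJ)/def2-SVP is the gap at B3LYP/def2-SVP, to within 0.7 kcal/mol in eight cases of ten; a barrier by itself moves by 0.2 kcal/mol in the median, no further than a gap (0.3 kcal/mol); these numbers leave aside how near either level comes to the truth.

For this pair the gap's move is 0.8 kcal/mol: beyond the 0.7 kcal/mol of eight in ten; the pair's order holds: the tert-butyl member has the lower barrier at B3LYP/def2-SVP and at B3LYP-D3(BJ)/def2-SVP.

How often such an estimate holds was counted on some computed cases of the class; for further cases it may hold less often.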